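`C1CC1[N+:1](=[CH2:8])[O-:4].C/[CH:6]=[N:9]/C>>C[C@@H:6]1[O:4][N:1](C2CC2)[CH2:8][N:9]1C`

`CC[N+:1](=[CH2:8])[O-:4].C/[CH:6]=[N:9]/C>>CC[N:1]1[CH2:8][N:9](C)[C@H:6](C)[O:4]1`

The pair shown is made of two reactions of a single class: from left to right as drawn, a 1,3-dipolar cycloaddition of a nitrone to an imine each time.

The cyclopropyl member and the ethyl member share one partner: the imine with carbon C6 and nitrogen N9, each of these two atoms carrying a methyl group. On the left-hand side of each reaction that imine stands beside a nitrone, whose methylene end C8 is double-bonded to the positively charged nitrogen N1, and N1 also carries the negatively charged oxygen O4. On the right-hand side of each stands one neutral molecule with a ring of five atoms, running O4, N1, C8, N9, C6. Two bonds are new on the right-hand side: C8-N9 and O4-C6. No atom is lost from either reaction; what goes is the two double bonds. C8-N1 drops to a single bond, and N9-C6 drops to a single bond. The charges on N1 and O4 are gone as well. The one group I change from member to member is the group on N1: a cyclopropyl ring in the cyclopropyl member, a two-carbon chain in the ethyl member. On both sides it sits directly on N1, an atom whose bonds change, and next to C8 and O4, the atoms that take on the new bonds.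

One definition serves both members: right-hand side less left-hand side, taken between the separate, relaxed molecules of the two sides; the level B3LYP-D3(BJ)/def2-SVP and electronic energy are common to the four reaction energies; reactants and products keep their gas-phase structures, and the solvent model is applied to these in a single-point calculation; two reaction energies within 1.0 kcal/mol of each other are too close to call; otherwise the more negative one is named as the lower.

The cyclopropyl member has a reaction energy of -21.3 kcal/mol in the gas phase, the ethyl member one of -22.8 kcal/mol: a difference of 1.5 kcal/mol, and the ethyl member lies lower.

For the reaction energy in a conductor-like polarizable continuum model of toluene the calculation returns -19.2 kcal/mol for the cyclopropyl member and -20.5 kcal/mol for the ethyl member: the ethyl member is lower in reaction energy by 1.3 kcal/mol.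

Run the ethyl member's reaction forwards and the cyclopropyl member's backwards, on paper: the energy of that exchange is the ethyl member's reaction energy less the cyclopropyl member's.

Putting the conductor-like model of toluene in place of the gas phase shifts the cyclopropyl member's reaction energy by +2.1 kcal/mol and the ethyl member's by +2.3 kcal/mol: the difference goes from -1.5 kcal/mol to -1.3 kcal/mol, a change of 0.2 kcal/mol.

In this class, where 30 pairs of 44 reactions are counted, a pair's difference changes by a median of 0.2 kcal/mol, against 2.5 kcal/mol for a reaction energy alone, both as sizes; in eight pairs out of ten the change is 0.3 kcal/mol or less; ranking is possible in the gas phase for 23 pairs: in the conductor-like model of toluene the ranking comes out the same in 21, opposite in none, too close to call in 2; this pair was itself counted.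

For a pair of the class that was not counted, carry the difference in the gas phase over unchanged; eight times out of ten the difference in the conductor-like model of toluene lies within 0.3 kcal/mol of that; the lower member stays the lower in 21 of 23 pairs that can be ranked; for a single reaction energy the median shift is 2.5 kcal/mol, two times the difference's 0.2 kcal/mol or more; the accuracy of the continuum model is not what these counts test.

The rule, applied to this pair, misses by 0.2 kcal/mol, within the 0.3 kcal/mol allowed; in the gas phase as in the conductor-like model of toluene, the lower reaction energy belongs to the ethyl member.

How often such an estimate holds was counted on some computed cases of the class; for further cases it may hold less often.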